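`CO[C:6]1=[CH:7][C@H:2]2[C:10](C(F)(F)F)=[CH:8][C@@H:3]1[C:5](=O)[O:9]2`

A: The forecaster thought of the bridge in the bicyclic reactant straight away. That bridge is made of C5 with its carbonyl oxygen and the ring oxygen O9.

B: Draw the step for me.

A: `CO[C:6]1=[CH:7][C@H:2]2[C:10](C(F)(F)F)=[CH:8][C@@H:3]1[C:5](=O)[O:9]2>>O=[C:5]=[O:9].CO[c:6]1[cH:3][cH:8][c:10](C(F)(F)F)[cH:2][cH:7]1`

B: How would you name it?

A: The step drawn here, read from left to right, is a retro-Diels-Alder loss of carbon dioxide from the bicyclic adduct of a 2-pyrone and an alkyne.

B: Read the atoms off for me.

A: Two bonds break as drawn, C3-C5 and C2-O9. C5 and O9 leave as carbon dioxide, and the six carbons C2, C3, C6, C7, C8 and C10 end up in a benzene ring. In the reactant C6 carries the methoxy group and C10 carries the trifluoromethyl group. C6 is joined to C3, and C10 is joined to C2.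

B: Which of the two breaking bonds did the forecaster pick to stretch the further?

A: The forecaster reasoned that C3-C5 would stretch the further, since loosening it would let C5 begin to straighten toward carbon dioxide.

B: What part did it give the two substituents?

A: It reasoned that the methoxy group on C6 would ease the departure of C5 from C3. It thought that the trifluoromethyl group on C10 would make C2 reluctant to bear positive character. From this one would expect C2-O9 to lag and to be clearly the shorter of the two at the saddle point.

B: What overall look did it give the transition state?

A: The forecaster pictured a central transition state in spite of the large release of energy. It reasoned that the electronic reorganisation would stay incomplete until both bonds were well stretched.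

B: And the height of the barrier?

A: It judged that the new benzene ring and the stability of carbon dioxide would keep the barrier down.

B: Now the calculation. What happens to C3-C5?

A: The optimised structure has a C3-C5 distance of 1.56 Å at the reactant end of the path and a C3-C5 distance of 1.73 Å at the transition state. The forecast of 2.25 Å for C3-C5 came out 0.52 Å too long.

B: And the carbon-oxygen bond?

A: The same path has a C2-O9 distance of 1.47 Å at the reactant end of the path and a C2-O9 distance of 1.93 Å at the transition state. The forecast of 2.05 Å for C2-O9 came out 0.12 Å too long, which counts as a hit.

B: How far have the two bonds come in electronic terms?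

A: Charges are IAO charges and bond orders are Wiberg bond orders in the IAO basis, at B3LYP-D3(BJ)/def2-SVP. On that scale the saddle point carries a C3-C5 bond order of 0.67 at the transition state and a C2-O9 bond order of 0.44. C3-C5 has covered 26% of the way to its product bond order, and C2-O9 has covered 50% of the way to its product bond order. The two breaking bonds have made 38% of their change in bond order on average. The blind forecast that the transition state would be central does not hold: the transition state is early.

B: Which of the two is out in front?

A: C2-O9 is further along than C3-C5 at the transition state. The forecast that C3-C5 would stretch the further, with C2-O9 lagging as the shorter bond, does not hold.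

B: What does the motion over the saddle point look like?

A: The saddle point has a single imaginary frequency of 522i cm-1. C2-O9 makes up 61% of the stretching of the two breaking bonds in the imaginary mode, and C3-C5 makes up 39% of the stretching of the two breaking bonds in the imaginary mode.

B: And the ring at that point?

A: The ring carries a C2-C7 bond order of 1.23 at the transition state and a C6-C7 bond order of 1.53. In the leaving unit stands an O9-C5 bond order of 1.40.

B: One stage or two?

A: The path runs in one stage.

B: Then the energies.

A: Energies are given in electronic energy at ωB97M-V/def2-TZVP//B3LYP-D3(BJ)/def2-SVP in the gas phase, unless something else is named, and a barrier is counted from the reactant at its lowest located minimum. For the whole step the calculation has a reaction energy in electronic energy between the separate, relaxed molecules of the two sides at ωB97M-V/def2-TZVP//B3LYP-D3(BJ)/def2-SVP in the gas phase that comes to -42.8 kcal/mol.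

B: What does a continuum do to the barrier?

A: Going from the gas phase to a conductor-like polarizable continuum model of acetonitrile at B3LYP-D3(BJ)/def2-SVP, in electronic energy, lowers the barrier, counted from the reactant at its lowest located minimum, by 2.0 kcal/mol. Going from the gas phase to a conductor-like polarizable continuum model of toluene at B3LYP-D3(BJ)/def2-SVP, in electronic energy, lowers the barrier, counted from the reactant at its lowest located minimum, by 1.1 kcal/mol.

B: And across the functionals, in the gas phase?

A: With the saddle point and the minima on both sides kept as optimised at B3LYP-D3(BJ)/def2-SVP, the barrier in electronic energy above the reactant at its lowest located minimum in the gas phase comes to 13.4 kcal/mol at B3LYP-D3(BJ)/def2-SVP, 19.6 kcal/mol at M06-2X/6-31G(d), 17.0 kcal/mol at PBE0-D3(BJ)/def2-SVP, 15.6 kcal/mol at PBE0-D3(BJ)/def2-TZVP and 18.0 kcal/mol at ωB97M-V/def2-TZVP. The blind forecast of 27.0 kcal/mol for the barrier in electronic energy above the reactant at its lowest located minimum at ωB97M-V/def2-TZVP//B3LYP-D3(BJ)/def2-SVP in the gas phase came out 9.0 kcal/mol too high.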